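A: Start with what stays put. Here is the step: `[Pd+:5]<-1(<-[P:4](C)(C)C)([c:1]2c(F)ccc(/N=C3/S/C(=C\c4ccc(Cl)cc4)C(N3)=O)c2)(<-[P:2](C)(C)C)<-[CH:3](C#N)=[CH2:6]1>>[Pd+:5]<-12(<-[P:2](C)(C)C)(<-[P:4](C)(C)C)<-[cH]3[c:1]1([CH2:6][C@H:3]2C#N)c(F)ccc3/N=C1\NC(/C(S1)=C/c1ccc(Cl)cc1)=O`. On both sides the aryl ring keeps its fluorine and its imine nitrogen, and that nitrogen leads on to the ring holding sulfur and an amide, which carries the chlorobenzylidene group. The nitrile stays on C3 throughout.

B: Behind both energies and geometries stands OrbMol v2, a neural network potential.

A: What sits on the metal?

B: At the start Pd5 bears two trimethylphosphine ligands. Pd5 also holds the aryl ring through C1, and the alkene through C3 and C6. C1 lies in the ring beside the carbon bearing fluorine. C3 is the alkene carbon with the nitrile, and C6 is its terminal methylene partner. The whole is a cation with one charge, treated without a counterion.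

A: What kind of step is this?

B: What happens here is an insertion of an alkene into a bond between cationic palladium and an aryl carbon.

A: Which atoms take part?

B: In the drawing C1-C6 forms while Pd5-C6 breaks, Pd5-C1 loosens and C3-C6 drops from a double to a single bond. C3 stays attached to Pd5, and C6 ends up bonded to both C1 and C3.

A: What part of the cycle are we looking at?

B: This is one step of the cycle, from a complex treated as formed.

A: The drawing leaves some things open. Where do the phosphorus atoms stand relative to the carbons?

B: At the start C1 stands across Pd5 from P2, at the end C3 from P4, and no rearranged form was calculated.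

A: Does the alkene have to turn before it reacts?

B: The alkene starts in the plane of the other ligands, so no turn from an upright form is in the barrier.

A: And what becomes of the aryl ring once C1 has its new partner?

B: At the end the ring that moved is held side-on by Pd5, through C1 and a neighbouring carbon, drawn as two arrows.

A: Now the shape. How far along is the new bond?

B: At the saddle point C1-C6 stands at 2.06 Å; it is 2.58 Å at the start and 1.51 Å at the end.

A: And the bonds from the metal to carbon?

B: Pd5-C1 is 2.06 Å at the start and 2.14 Å at the saddle point. At the start Pd5-C6 is 2.41 Å, at the saddle point 2.36 Å, at the end 2.78 Å.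

A: What does the alkene bond do?

B: C3-C6 moves from 1.36 Å at the start to 1.42 Å at the transition state and to 1.53 Å at the end. Pd5-C3 passes from 2.15 Å at the saddle to 2.09 Å at the end.

A: What stands behind the energies?

B: OrbMol v2 aims to copy ωB97M-V/def2-TZVPD; a small network trained at this level on similar steps corrected the electronic energies.

A: Before those, do the phosphines respond?

B: Pd5-P2 runs from 2.41 Å at the start to 2.33 Å at the saddle and to 2.26 Å at the end. At the start Pd5-P4 is 2.30 Å, at the saddle point 2.33 Å, at the end 2.39 Å.

A: Then the energies, please. How are they counted?

B: The measure is gas-phase electronic energy, from the starting form. The path crosses a saddle point 4.9 kcal/mol above the start. A single initial conformer lies behind the barrier.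

A: And where does the step finish?

B: The end lies 22.5 kcal/mol below the start.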